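Which groups sit on the reacting atoms of `C[NH:6][CH:7]=O.[H]/N=[CH:5]\[CH2:8]C>>C[CH2:8][CH:7]=O.[H]/N=[CH:5]\[NH:6]C`? On the left, a formamide carries a methyl group and a hydrogen on its nitrogen N6, and a hydrogen and a doubly bonded oxygen on its carbon C7. Beside it stands an imine: C5 bears a hydrogen and a double bond to an unlabelled nitrogen that carries a hydrogen, and C5 is joined to the methylene carbon C8, which bears a methyl group.

The steps classed with this one are steps that start from two molecules, taken from a public data set and computed anew; they share one pattern of bonds with it: a carbon-carbon bond forms, a carbon-nitrogen bond forms, a carbon-carbon bond breaks and a carbon-nitrogen bond breaks. Membership goes by the changing bonds and by which of them share an atom, not by what else the molecules bear; the largest member has 10 non-hydrogen atoms.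

Which bonds change in this step, and between which atoms? In the formamide, N6-C7 breaks. In the imine, C8-C5 breaks. Between the two molecules, C8-C7 forms and C5-N6 forms.

What shape do the reacting atoms take at the saddle point? C5, C8, C7 and N6 form a ring of four atoms there, with each atom bonded in turn to the next and N6 closing back on C5.

What is new on the right? C7 now bears an ethyl group, made up of C8 and its methyl group, and the molecule it belongs to is an aldehyde. C5 now bears N6 with its methyl group and hydrogen, and the molecule it belongs to is an amidine.

In this class two molecules meet at the saddle point; its barriers here are measured from the separated molecules, at B3LYP-D3(BJ)/def2-SVP, on that level's own geometries and harmonic frequencies, each gas ideal at 1 atm, 298.15 K. A free energy of activation holds more than the electronic barrier: the changes in zero-point energy and thermal enthalpy, and the entropy change times minus the temperature. The electronic barrier of this step, 83.1 kcal/mol, becomes 96.4 kcal/mol in free energy: the correction amounts to +13.3 kcal/mol. Two molecules become one unit at the saddle point, so free motion turns into vibration: the entropy term alone comes to +13.9 kcal/mol. +13.6 kcal/mol is the median correction over 34 of the class's steps, and +12.4 kcal/mol to +15.6 kcal/mol holds four in five of them; the step told here lies inside that range. For a further step of the class: its electronic barrier plus 13.6 kcal/mol, margin 2.0 kcal/mol: enough in at least four of five counted steps. For this step the sum is 96.7 kcal/mol, the computed barrier 96.4 kcal/mol: a gap of 0.3 kcal/mol, inside the margin.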